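How much does one aryl group change the barrier when everything else about the molecule stays put?

Start with the 4-methoxyphenyl member, drawn with its reacting atoms numbered: `COc1ccc([C@@:2]2(C)[CH2:1][CH:3]=[N:8]2)cc1>>COc1ccc(/[C:2](C)=[N:8]/[CH:3]=[CH2:1])cc1`. The 4-pyridyl member runs the same way, from `C[C@@:2]1(c2ccncc2)[CH2:1][CH:3]=[N:8]1` to `[CH2:1]=[CH:3]/[N:8]=[C:2](\C)c1ccncc1`. Anyone who has drawn small rings can read the step off the page. The starting ring has four atoms. C2 carries a methyl group and the aryl group, C1 is a ring methylene, C3 bears one hydrogen, and N8 sits between C3 and C2. C1-C2 breaks, and the ring opens to a chain. C1-C3 rises to a double bond. N8-C2 rises to a double bond. C3-N8 drops to a single bond.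

The one change between the two members is the aryl group: 4-methoxyphenyl in one, 4-pyridyl in the other. It stands directly on C2, one end of the bond that breaks. No bond of the aryl group changes in the drawing.

That leaves some plain questions. Does the barrier move when the group is swapped? Does the breaking bond stand at a different point at the transition state? Where does each step end?

Barrier first. The level is ωB97M-V/def2-TZVP//B3LYP-D3(BJ)/def2-SVP in the gas phase and the energies are given in electronic energy, unless something else is named; a barrier is counted from the reactant at its lowest located minimum. For this pair, the calculation says that going from the 4-pyridyl member to the 4-methoxyphenyl member lowers the barrier in electronic energy above the reactant at its lowest located minimum at ωB97M-V/def2-TZVP//B3LYP-D3(BJ)/def2-SVP in the gas phase by 2.6 kcal/mol, from 36.7 kcal/mol to 34.1 kcal/mol.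

Now the transition states, one member beside the other. The bond to look at is C1-C2, with the varied group right at its end. By bond order is meant the Wiberg bond order in the IAO basis, at B3LYP-D3(BJ)/def2-SVP. On that count, the share of its change in bond order that C1-C2 has made at the transition state of the 4-pyridyl member, 49%, and that at the transition state of the 4-methoxyphenyl member, 49%, are about the same. And the place of the saddle point along the path? The transition state is central in both members.

Next, the finish line. Each product is an open chain: C1 and C3 joined by a double bond, C3 bonded to N8, and N8 joined by a double bond to C2, which still holds the methyl group and the aryl group. For the whole step, the reaction energy in electronic energy between the separate, relaxed molecules of the two sides at ωB97M-V/def2-TZVP//B3LYP-D3(BJ)/def2-SVP in the gas phase for the 4-pyridyl member, -4.7 kcal/mol, is higher than that for the 4-methoxyphenyl member, -6.1 kcal/mol.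

How do the two barriers read at the level that produced the geometries? The barrier in electronic energy above the reactant at its lowest located minimum at B3LYP-D3(BJ)/def2-SVP in the gas phase for the 4-pyridyl member, 31.6 kcal/mol, is higher than that for the 4-methoxyphenyl member, 29.2 kcal/mol.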